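`C[C:7](=O)[O:6]/[CH:2]=[CH:3]\[C:5](c1ccccc1)=[O:4]>>C[C:7](=O)[O:4]/[C:5](c1ccccc1)=[CH:3]\[CH:2]=[O:6]`

`C[C:7](=O)[O:6]/[CH:2]=[CH:3]\[C:5](c1ccccn1)=[O:4]>>C[C:7](=O)[O:4]/[C:5](c1ccccn1)=[CH:3]\[CH:2]=[O:6]`

Read from left to right, both reactions drawn here are of one class: each is a 1,5-shift of an acyl group between the two oxygens of an enol ester of a 1,3-dicarbonyl compound.

A single group separates the two structures: C5 carries a phenyl ring in the phenyl member and a 2-pyridyl ring in the 2-pyridyl member, whose ring nitrogen stands next to the ring carbon bonded to C5. Each reactant is an enol ester. An acetyl group, with C7 as its carbonyl carbon, sits on O6; O6 is bonded to C2, C2 is double-bonded to C3, and C3 is bonded to C5, which bears the ketone oxygen O4. The chain of O6, C2, C3, C5 and O4 links the two oxygens that exchange the acetyl group. In both members, the O4-C7 bond forms and the O6-C7 bond breaks in the same step. Along the chain, C2-O6 rises to a double bond, C3-C2 drops to a single bond, C5-C3 rises to a double bond, and O4-C5 drops to a single bond. The varied ring therefore stands on C5, an atom directly bonded to O4, and neither the bond that forms nor the bond that breaks ends on C5. Each product is an isomer of its reactant: the acetyl group sits on O4, C5 carries the ring and is double-bonded to C3, and C2 is an aldehyde carbon with O6 as its oxygen.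

A gap is called only where it is larger than 1.0 kcal/mol; all barriers here are electronic energies from one level, B3LYP-D3(BJ)/def2-SVP; the geometries come from the gas phase for both media; either member's barrier starts from the reactant at its lowest located minimum. In the gas phase the calculation gives 13.1 kcal/mol for the phenyl member and 14.4 kcal/mol for the 2-pyridyl member; the gap is 1.3 kcal/mol, and the lower barrier is the phenyl member's. For the phenyl member the barrier in a conductor-like polarizable continuum model of toluene is 13.9 kcal/mol, for the 2-pyridyl member it is 15.1 kcal/mol; the phenyl member's is the lower by 1.2 kcal/mol. From the gas phase to the conductor-like model of toluene the phenyl member's barrier moves by +0.8 kcal/mol and the 2-pyridyl member's by +0.7 kcal/mol; the gap between the two, counted as the 2-pyridyl member's barrier less the phenyl member's, changes from +1.3 kcal/mol to +1.2 kcal/mol, by 0.1 kcal/mol. Taking the counted pairs of the class together, 311 pairs of 235 reactions, the same change of medium moves a barrier by 0.3 kcal/mol in the median and a pair's gap by 0.2 kcal/mol, sizes without sign; eight of ten gaps move by 0.5 kcal/mol or less; among the 175 pairs with a called gap in the gas phase the order is the same in the conductor-like model of toluene for 158, the other way round for none and too close to call for 17; this pair is among those counted. Turning to a further pair of the class, the gap in the conductor-like model of toluene is usually found within 0.5 kcal/mol of the gap in the gas phase; the barriers themselves move somewhat further: 0.3 kcal/mol in the median against 0.2 kcal/mol, less than twice as far; what is counted is what the change of medium does to a pair's gap, not the error of the continuum model. This pair's gap moves by 0.1 kcal/mol, within the allowance of 0.5 kcal/mol; the order of the two holds, with the phenyl member the lower in the gas phase as in the conductor-like model of toluene.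

How often such an estimate holds was counted on some computed cases of the class; for further cases it may hold less often.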